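`Fc1ccc([C:6]#[N+:5][O-:9])cc1.C[C:1](C)=[CH2:2]>>C[C:1]1(C)[O:9][N:5]=[C:6](c2ccc(F)cc2)[CH2:2]1`

`[CH:6]#[N+:5][O-:9].C[C:1](C)=[CH2:2]>>C[C:1]1(C)[O:9][N:5]=[CH:6][CH2:2]1`

Taken from left to right as drawn, the one reaction is a 1,3-dipolar cycloaddition of a nitrile oxide to an alkene and so is the other.

One thing changes between the two drawings: C6 carries a 4-fluorophenyl group in the 4-fluorophenyl member and a hydrogen atom in the hydrogen member. On the left-hand side of each reaction stand two molecules. One is the nitrile oxide, a chain of C6, N5 and O9 with a triple bond C6-N5, a plus charge on N5 and a minus charge on O9. The other is the alkene, with C1, bearing two methyl groups, double-bonded to the methylene end C2. On the right-hand side stands one neutral molecule with a ring of five atoms: C1, O9, N5, C6 and C2. The same changes apply to both members. C6-C2 and O9-C1 are new bonds, absent on the left. C6-N5 is a double bond on the right, and C2-C1 is a single bond. No pair of atoms bonded on the left is parted on the right. The fluorine of the 4-fluorophenyl group stands on the aryl carbon across from the one bonded to C6. The changed group itself stands directly on C6, an atom whose bonds change, on both sides of the reaction.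

Reaction energies are ranked with their signs, the more negative being the lower, and not ranked at 1.0 kcal/mol or less apart; only the kind of energy changes; level and medium stay B3LYP-D3(BJ)/def2-SVP and the gas phase; the structures of reactants and products were optimised once, at B3LYP-D3(BJ)/def2-SVP, and their harmonic frequencies come from that level too; right-hand side less left-hand side, taken between the separate, relaxed molecules of the two sides: that is either member's reaction energy; free energy is meant at 298.15 K, with each molecule as an ideal gas at 1 atm; two molecules end as one in both reactions: translation and rotation are given up for vibration, a loss of entropy that the free energy counts and the electronic energy does not.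

The 4-fluorophenyl member's reaction energy in electronic energy amounts to -46.2 kcal/mol, the hydrogen member's to -45.0 kcal/mol: a difference of 1.2 kcal/mol, and the 4-fluorophenyl member lies lower.

In free energy, -29.4 kcal/mol is computed as the reaction energy of the 4-fluorophenyl member, -28.7 kcal/mol as that of the hydrogen member: too close to call, the difference being 0.7 kcal/mol.

The hydrogen member's reaction energy less the 4-fluorophenyl member's equals the energy of an exchange on paper, in which the hydrogen member's reaction runs forwards and the 4-fluorophenyl member's backwards.

On going from electronic energy to free energy the reaction energy of the 4-fluorophenyl member shifts by +16.8 kcal/mol, the one of the hydrogen member by +16.3 kcal/mol; the difference was +1.2 kcal/mol and becomes +0.7 kcal/mol: a change of 0.5 kcal/mol.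

In this class, where 865 pairs of 961 reactions are counted, a reaction energy shifts by 17.2 kcal/mol in the median, a difference by 0.5 kcal/mol (sizes only); eight in ten differences change by 1.0 kcal/mol at most; 624 pairs can be ranked in electronic energy, and in free energy the ranking is unchanged in 553, reversed in none and lost, as too close, in 71; this pair is part of that count.

Given a further pair from this class, no correction is applied: the difference in electronic energy is taken over in free energy, and eight times out of ten that misses by 1.0 kcal/mol or less; the ranking is kept in 553 of 624 ranked pairs; one reaction energy alone shifts by 17.2 kcal/mol in the median, at least double the 0.5 kcal/mol of a difference; the accuracy of the harmonic treatment is not what these counts test.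

Carried over unchanged, this pair's difference would be off by 0.5 kcal/mol, within the 1.0 kcal/mol allowed; and a ranking is possible in electronic energy (the 4-fluorophenyl member lower) but not in free energy.

How often such an estimate holds was counted on some computed cases of the class; for further cases it may hold less often.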